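Someone who makes molecules reads this drawing for what is attached where: `CC(C)/[CH:3]=[S+:8]/[O-:1].CCO[C:4](C)=[CH2:9]>>CCO[C@:4]1(C)[O:1][S:8][C@@H:3](C(C)C)[CH2:9]1`. In the left-hand molecule, C3 carries an isopropyl group and one hydrogen and is double-bonded to S8, and S8 carries O1. S8 has the formal plus charge and O1 the formal minus charge. In the right-hand molecule, C4 carries an ethoxy group and a methyl group and is double-bonded to C9, a methylene end. As drawn, from left to right, this step is a 1,3-dipolar cycloaddition of a sulfine (a thiocarbonyl oxide) to an alkene. Two bonds form, C3-C9 and O1-C4, and they close a ring of five atoms: C4, O1, S8, C3 and C9. C3-S8 drops to a single bond, and so does C9-C4. The formal charges are gone in the product, and the drawing marks both C3 and C4 as stereocentres, with the isopropyl group still on C3 and the ethoxy and methyl groups still on C4.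

Three things remain open. How high is the barrier to this ring? What is the reaction energy? And how far do those numbers differ from one level to the next? The level is B3LYP-D3(BJ)/def2-SVP in the gas phase and the energies are given in electronic energy, unless something else is named; a barrier is counted from the separated molecules. That is also where the saddle point and the minima on both sides were optimised, and each further level here is a single point on those geometries. The saddle point is endo, and there the reacting atoms form a ring of five atoms. Endo and exo go by the alkene's methyl group here, and not by its ether group.

The geometry's own level comes to a barrier of 5.6 kcal/mol in electronic energy above the separated molecules at B3LYP-D3(BJ)/def2-SVP in the gas phase. For the whole step, the calculation has a reaction energy of -48.8 kcal/mol in electronic energy between the separate, relaxed molecules of the two sides at B3LYP-D3(BJ)/def2-SVP in the gas phase.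

The next level by name swaps only the basis set. The calculation now has a barrier of 6.3 kcal/mol in electronic energy above the separated molecules at B3LYP-D3(BJ)/6-31G(d)//B3LYP-D3(BJ)/def2-SVP in the gas phase. The step as a whole comes to a reaction energy of -47.6 kcal/mol in electronic energy between the separate, relaxed molecules of the two sides at B3LYP-D3(BJ)/6-31G(d)//B3LYP-D3(BJ)/def2-SVP in the gas phase. Going from B3LYP-D3(BJ)/def2-SVP to B3LYP-D3(BJ)/6-31G(d)//B3LYP-D3(BJ)/def2-SVP, in electronic energy in the gas phase, moves the barrier, counted from the separated molecules, by 0.7 kcal/mol, which counts as about the same.

Two levels remain, and each changes both the functional and the basis set. What does M06-2X/6-311+G(d,p) say? Its single point yields a barrier of 10.0 kcal/mol in electronic energy above the separated molecules at M06-2X/6-311+G(d,p)//B3LYP-D3(BJ)/def2-SVP in the gas phase. For the whole step, it yields a reaction energy of -51.7 kcal/mol in electronic energy between the separate, relaxed molecules of the two sides at M06-2X/6-311+G(d,p)//B3LYP-D3(BJ)/def2-SVP in the gas phase. Going from B3LYP-D3(BJ)/def2-SVP to M06-2X/6-311+G(d,p)//B3LYP-D3(BJ)/def2-SVP, in electronic energy in the gas phase, raises the barrier, counted from the separated molecules, by 4.3 kcal/mol.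

And PBE0-D3(BJ)/def2-TZVP? Here the calculation arrives at a barrier of 13.3 kcal/mol in electronic energy above the separated molecules at PBE0-D3(BJ)/def2-TZVP//B3LYP-D3(BJ)/def2-SVP in the gas phase. The whole step stands at a reaction energy of -37.8 kcal/mol in electronic energy between the separate, relaxed molecules of the two sides at PBE0-D3(BJ)/def2-TZVP//B3LYP-D3(BJ)/def2-SVP in the gas phase. Going from B3LYP-D3(BJ)/def2-SVP to PBE0-D3(BJ)/def2-TZVP//B3LYP-D3(BJ)/def2-SVP, in electronic energy in the gas phase, raises the barrier, counted from the separated molecules, by 7.7 kcal/mol. Outside that comparison, ωB97M-V/def2-TZVP, which benchmarks usually find more accurate, gives this step a barrier of 16.6 kcal/mol and a reaction energy of -40.1 kcal/mol on the same geometries.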